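`O=C(c1cccc([C:5]#[N+:8][S-:1])c1)C(F)(F)F.CO[CH:3]=[CH2:6]>>CO[C@H:3]1[C:5](c2cccc(C(=O)C(F)(F)F)c2)=[N:8][S:1][CH2:6]1`

`O=C(c1cccc([C:5]#[N+:8][S-:1])c1)C(F)(F)F.C[CH:3]=[CH2:6]>>C[C@@H:3]1[C:5](c2cccc(C(=O)C(F)(F)F)c2)=[N:8][S:1][CH2:6]1`

The two reactions drawn here belong to one class: read from left to right, each is a 1,3-dipolar cycloaddition of a nitrile sulfide to an alkene.

The same nitrile sulfide stands in the methoxy member and the methyl member. It is a benzene ring with two groups in a meta relationship: a ketone carbonyl that carries a trifluoromethyl group, and the chain C5, N8, S1. As drawn, C5 is triple-bonded to N8, N8 carries a positive formal charge and S1 a negative one. The ketone and its trifluoromethyl group are spectators in both reactions, and the ring stays as it is.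

The partner is a small alkene with a terminal methylene end, C6, and an inner carbon, C3, which bears one hydrogen and one further group. In both reactions two bonds form: C5-C3 and S1-C6. No bond is drawn as breaking outright. C3-C6 drops to a single bond, and C5-N8 is drawn as a double bond in the product, where N8 and S1 carry no formal charge.

The one change lies in the alkene. The methoxy member has a methoxy group on C3, attached through its oxygen, and the methyl member has a methyl group there. In each case, the group sits directly on an atom that takes part in a new bond.

Each product is a five-membered ring of three carbons, one nitrogen and one sulfur. Going round it, the atoms are C3, C5, N8, S1 and C6. The aryl group stays on C5, and the methoxy or methyl group stays on C3.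

Either member's barrier starts from the separated molecules; two barriers that lie 1.0 kcal/mol or less apart count as too close to call; each structure is the one optimised in the gas phase, and the solvent model is laid on it by a single point; the kind of energy and the level stay the same throughout: electronic energy, at B3LYP-D3(BJ)/def2-SVP.

In the gas phase the calculation gives 6.3 kcal/mol for the methoxy member and 4.8 kcal/mol for the methyl member: the two lie 1.5 kcal/mol apart, and the methyl member has the lower barrier.

For the methoxy member the barrier in a conductor-like polarizable continuum model of acetonitrile is 9.6 kcal/mol, for the methyl member it is 7.4 kcal/mol; the methyl member's is the lower by 2.2 kcal/mol.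

With the change of medium the methoxy member's barrier moves by +3.3 kcal/mol and the methyl member's by +2.6 kcal/mol; the methyl member's barrier less the methoxy member's makes a gap of -1.5 kcal/mol before the change and of -2.2 kcal/mol after, a move of 0.7 kcal/mol.

Among 522 counted pairs that 364 reactions of the class form, a barrier's move has a median size of 2.9 kcal/mol, a gap's move one of 0.6 kcal/mol, and eight of ten gaps move by no more than 1.2 kcal/mol; the order that is called in the gas phase, in 284 pairs, stands in the conductor-like model of acetonitrile in 235, is turned round in 1 and is too close to call in 48; this pair is among those counted.

If a further pair of this class is in question, take the gap in the gas phase as the estimate of the gap in the conductor-like model of acetonitrile, usually to within 1.2 kcal/mol; a single barrier is another matter: its median move, 2.9 kcal/mol, is at least twice the gap's, 0.6 kcal/mol; how true the continuum model is lies outside these numbers.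

The gap of this pair moves by 0.7 kcal/mol, which lies within the 1.2 kcal/mol of eight in ten; and the order stands: the lower barrier is the methyl member's in the gas phase and in the conductor-like model of acetonitrile.

How often such an estimate holds was counted on some computed cases of the class; for further cases it may hold less often.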